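Take the bonds that have to be made and broken in `CC(C)(CC#N)[C:4]#[CH:2].C[BH:1]C>>CC(C)(CC#N)/[CH:4]=[CH:2]/[B:1](C)C`: C2-B1 forms, C4-H1 forms and B1-H1 breaks. What are the molecules? On the left you have `C#CC(C)(C)CC#N`, a terminal alkyne, and beside it `C[BH:1]C`, a borane whose boron, B1, carries two methyl groups and one hydrogen, H1. On the right you have one molecule, `CB(C)/C=C/C(C)(C)CC#N`. The step drawn here, read from left to right, is a hydroboration of an alkyne by a free monomeric borane, boron and hydrogen adding to one side over four centres.

Now go through the reacting atoms one at a time. What does C2 carry? It is the end carbon of the alkyne, and as drawn it holds one hydrogen of its own and is joined to C4 by the triple bond. What does C4 carry? Its one neighbour outside the triple bond is a quaternary carbon, and that carbon bears two methyl groups and a methylene group. The methylene group in turn bears the cyano group. You will find all of these groups again in the product, drawn exactly as they were in the alkyne.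

Where does each atom of the borane end up? Look at the right-hand side. B1 sits on C2, the terminal carbon, and the former H1 sits on C4, the carbon with the quaternary neighbour. So C2 now holds B1 and its own hydrogen, and C4 holds the former H1 and the quaternary carbon. C2 and C4 start out joined by a triple bond and end up joined by a double bond.

And what has happened at boron? Count its neighbours on each side. On the left B1 has three, the two methyl groups and H1. On the right it also has three, the two methyl groups and C2. The two methyl groups on B1 stay in place from one side to the other. What does the drawing say about the double bond in the product? B1 and the quaternary carbon stand on opposite sides of it, which places B1 and H1 on the same side.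

Counted from the complex of the two partners, the energies are electronic, at B3LYP-D3(BJ)/def2-SVP in the gas phase; how far a bond has come is measured by the share made of its change in Wiberg bond order from end to end of the path. The step has a barrier of 4.6 kcal/mol and a reaction energy of -49.0 kcal/mol. The saddle point has C2-B1 at 1.78 Å (bond order 0.54), C4-H1 at 1.89 Å (bond order 0.11) and B1-H1 at 1.25 Å (bond order 0.78). At the saddle point the three forming and breaking bonds have come 26% of their way on the mean; its class, 92 steps computed alike, has a median of 28%, with eight of ten from 21% to 34%: this step lies inside that span. These steps split at their median reaction energy, -48.9 kcal/mol: the more downhill half has its saddle points at a median of 26%, the other half at 29%: 3 points apart, the more downhill half the less far along, but step by step the tie is weak (a correlation of +0.27 between reaction energy and progress; under +0.50): in this class the two halves do not part clearly; this step is of the more downhill half. Its class beside two others computed alike, in the order of their median reaction energies; each gives that median and the median of how far the bonds have come at the saddle points: this step's class, 92 steps: -48.9 kcal/mol, 28%; a concerted [3,3] rearrangement of an O-allylic thiono compound to the S-allylic thiolo compound, 205 steps: -11.7 kcal/mol, 42%; a 1,3-dipolar cycloaddition of nitrous oxide to an alkene, 79 steps: +0.9 kcal/mol, 42%. In this step's class the bonds have come within 7 points of the class's median in eight of ten or more of the steps: so much to allow for on a next step of the class. At the more reliable ωB97M-V/def2-TZVP the median reaction energy for the 1,3-dipolar cycloaddition of nitrous oxide to an alkene would be about -5 kcal/mol in place of +0.9 kcal/mol, so over half of the steps counted for it are downhill, not uphill.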